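`Br[C@H:1]1[CH:2]=[CH:9][O:6]1`

Bromine sits on C1, a ring carbon that also carries one hydrogen and is bonded directly to the ring oxygen O6, and the reaction as drawn is `Br[C@H:1]1[CH:2]=[CH:9][O:6]1>>Br/[CH:1]=[CH:2]/[CH:9]=[O:6]`. As drawn, from left to right, this step is a four-electron ring opening of a 2H-oxete.

The reactant is a small ring of four atoms: one oxygen and three carbons. Going round it, C1 is bonded to C2, C2 to C9 by a double bond, C9 to O6, and O6 back to C1. The ring oxygen therefore has two carbon neighbours, the bromine-bearing C1 on one side and the alkene carbon C9 on the other. C2 and C9 each carry one hydrogen, which leaves bromine as the one substituent on the ring other than hydrogen. C1 is the one saturated ring carbon. With four different neighbours, it is a stereocentre as drawn. Reactant and product are isomers.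

Reading across the arrow, O6-C1 breaks, and that opens the ring. O6-C9 rises to a double bond. C2-C1 rises to a double bond. C9-C2 drops to a single bond. The four ring atoms end up in an open chain, running C1, C2, C9, O6. The product is an aldehyde, with O6 as the carbonyl oxygen on C9, and C1 now bears bromine and one hydrogen at the far end of a new carbon-carbon double bond. As drawn, the bromine and C9 lie trans across that alkene, and the product has no stereocentre.

The geometries come from B3LYP-D3(BJ)/def2-SVP; the barriers, electronic energies in the gas phase, count from the reactant at its lowest located minimum. At B3LYP-D3(BJ)/def2-SVP this step's barrier is 19.3 kcal/mol, at ωB97M-V/def2-TZVP 23.3 kcal/mol: a move by +4.0 kcal/mol. That move has a median of +3.3 kcal/mol in its class (206 steps computed alike) and runs from +2.5 kcal/mol to +4.7 kcal/mol in eight of ten: this step lies inside that span. Add the class's median to a barrier at B3LYP-D3(BJ)/def2-SVP: in eight of ten or more of these steps the sum lay within 1.4 kcal/mol of the barrier at ωB97M-V/def2-TZVP; on a next step of the class allow for as much. Tried on this step: 22.6 kcal/mol expected, 23.3 kcal/mol found at ωB97M-V/def2-TZVP: off by 0.7 kcal/mol, inside the allowance.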